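How high is the climb in `C[C@@H:7]1[CH:5]=[C:1](C(F)(F)F)[CH2:3][S:8]1(=O)=O>>C/[CH:7]=[CH:5]/[C:1](C(F)(F)F)=[CH2:3].O=[S:8]=O`, and what does the top of that climb look like?

The forecaster thought that the sulfur would leave with its two oxygens in a single concerted event, and that it would go as a stable small molecule.

The step drawn here, read from left to right, is a cheletropic loss of sulfur dioxide from a 3-sulfolene to a diene.

Let us read the drawing slowly. The ring on the left has five members. S8 is bonded to C3 and C7, and it carries the two oxygens. C7 bears the methyl group, C3 is a methylene end, and the trifluoromethyl group stands on C1, which is double-bonded to C5. On the right the ring is gone. C7-S8 and C3-S8 break, C5-C1 drops to a single bond, and C7-C5 and C1-C3 each rise to a double bond.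

Now to what one would expect from these structures. The forecaster reasoned that the cost would lie in loosening two sigma bonds before the conjugation of the diene had developed. It reasoned that the trifluoromethyl group should raise the barrier slightly, and that the methyl group should lower it by a roughly offsetting amount. The forecaster reasoned that C7-S8 would be the weaker bond because of the secondary carbon at C7. Both carbon-sulfur bonds were expected to stretch, and C7-S8 was expected to end up longer than C3-S8. It expected a central transition state, because bond breaking would be well along while the departing fragment would still interact with both ends of the diene.

With those expectations on the table, we can turn to the calculation, and we will take geometry before energy.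

Take C7-S8 for a start, where the optimised structure has a C7-S8 distance of 1.86 Å at the reactant end of the path and a C7-S8 distance of 2.42 Å at the transition state. The forecast of 2.48 Å for C7-S8 was 0.06 Å too long, which counts as a hit. The other bond to ask about is C3-S8, with a C3-S8 distance of 1.84 Å at the reactant end of the path and a C3-S8 distance of 2.26 Å at the transition state. The forecast of 2.32 Å for C3-S8 was 0.06 Å too long, which counts as a hit. Setting the two side by side, C7-S8 at the transition state, 2.42 Å, is longer than C3-S8, 2.26 Å.

Now to the height of the climb, where we need to agree on a convention. What follows is free energy (low modes after Grimme, 1 atm) at ωB97M-V/def2-TZVP on geometries from B3LYP-D3(BJ)/def2-SVP in the gas phase wherever nothing else is named, with each barrier counted from the reactant at its lowest located minimum. Several functionals can be compared on the same structures, and that comparison is worth reading slowly. With the saddle point and the minima on both sides kept as optimised at B3LYP-D3(BJ)/def2-SVP, the barrier in free energy (low modes after Grimme, 1 atm) above the reactant at its lowest located minimum in the gas phase comes to 17.0 kcal/mol at B3LYP-D3(BJ)/def2-SVP, 21.2 kcal/mol at B3LYP-D3(BJ)/def2-TZVP, 27.1 kcal/mol at M06-2X/6-31G(d), 28.7 kcal/mol at PBE0-D3(BJ)/def2-TZVP and 30.2 kcal/mol at ωB97M-V/def2-TZVP. The blind forecast of 33.0 kcal/mol for the barrier in free energy (low modes after Grimme, 1 atm) above the reactant at its lowest located minimum at ωB97M-V/def2-TZVP//B3LYP-D3(BJ)/def2-SVP in the gas phase was 2.8 kcal/mol too high.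

You may ask what a surrounding medium does to the climb. Going from the gas phase to the SMD (solvation model based on density) continuum model of acetonitrile at B3LYP-D3(BJ)/def2-SVP, in electronic energy, moves the barrier, counted from the reactant at its lowest located minimum, by 0.7 kcal/mol, which counts as about the same. Likewise, going from the gas phase to the SMD (solvation model based on density) continuum model of toluene at B3LYP-D3(BJ)/def2-SVP, in electronic energy, moves the barrier, counted from the reactant at its lowest located minimum, by 0.3 kcal/mol, which counts as about the same. The balance of the whole step comes to a -0.5 kcal/mol reaction energy in free energy (low modes after Grimme, 1 atm) between the separate, relaxed molecules of the two sides at ωB97M-V/def2-TZVP//B3LYP-D3(BJ)/def2-SVP in the gas phase.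

That leaves your second question, the look of the top of the climb, and for it we need a measure of bonding. By bond order is meant the Wiberg bond order in the IAO basis, by charge the IAO charge, at B3LYP-D3(BJ)/def2-SVP. The two breaking bonds come out with a bond order of 0.28 for C7-S8 at the transition state and a bond order of 0.37 for C3-S8. In the carbon chain the calculation has a bond order of 1.40 for C7-C5, a bond order of 1.35 for C1-C3 and a bond order of 1.45 for C5-C1. The departing sulfur has S8 with a charge of 1.90 e at the reactant end of the path and S8 with a charge of 1.51 e at the transition state. C7-S8 stands at 63% of its change in bond order, and C3-S8 stands at 51% of its change in bond order. The two breaking bonds have made 57% of their change in bond order on average. The blind forecast that the transition state would be central holds: this is a central transition state.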